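Barrier bookkeeping, for later me. On the left of `CCC[C:5](=[O:9])[CH:2]=[C:7]=[O:10].[CH2:8]=[O:6]>>CCC[C:5]1=[CH:2][C:7](=[O:10])[O:6][CH2:8][O:9]1`, C7 is a ketene carbon, double-bonded to O10 and to C2. C2 carries one hydrogen and links C7 to C5, a ketone carbon that holds O9 and a propyl chain. The other molecule has C8 and O6 joined by a double bond, with two hydrogens on C8.

Two bonds form, O9-C8 and C7-O6. The product has a six-membered ring of C5, C2, C7, O6, C8 and O9. In the drawing, C5-C2 rises to a double bond, while O9-C5, C2-C7 and C8-O6 each drop to a single bond.

As drawn, from left to right, this step is a [4+2] cycloaddition of an alpha-oxoketene with a carbonyl compound to a 1,3-dioxin-4-one.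

How high is the climb to the saddle point? Which of its numbers does the word barrier mean, and counted from where?

Fixing the convention: the level is ωB97M-V/def2-TZVP//B3LYP-D3(BJ)/def2-SVP in the gas phase and the energies are given in electronic energy, unless something else is named; a barrier is counted from the separated molecules. On that footing the calculation finds a barrier in electronic energy above the separated molecules at ωB97M-V/def2-TZVP//B3LYP-D3(BJ)/def2-SVP in the gas phase that comes to 2.7 kcal/mol.

Now the kinds of energy, one at a time. With zero-point energy, the climb comes out as a barrier in electronic energy with zero-point energy above the separated molecules at ωB97M-V/def2-TZVP//B3LYP-D3(BJ)/def2-SVP in the gas phase that comes to 5.3 kcal/mol. Enthalpy brings a barrier in enthalpy above the separated molecules at ωB97M-V/def2-TZVP//B3LYP-D3(BJ)/def2-SVP in the gas phase that comes to 4.3 kcal/mol. Free energy brings a barrier in free energy (harmonic, 1 atm) above the separated molecules at ωB97M-V/def2-TZVP//B3LYP-D3(BJ)/def2-SVP in the gas phase that comes to 16.6 kcal/mol. As a shift at the geometry level, going from electronic energy to free energy (harmonic, 1 atm) at B3LYP-D3(BJ)/def2-SVP in the gas phase raises the barrier, counted from the separated molecules, by 13.9 kcal/mol. Treating the low modes after Grimme, the climb is a barrier in free energy (low modes after Grimme, 1 atm) above the separated molecules at ωB97M-V/def2-TZVP//B3LYP-D3(BJ)/def2-SVP in the gas phase that comes to 17.0 kcal/mol.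

A standard state is the reference concentration at which each species is taken to stand when a free energy is quoted; for dissolved molecules that reference is a fixed molarity, for a gas a fixed pressure. Changing that reference, the harmonic treatment has a barrier in free energy (harmonic, 1 M) above the separated molecules at ωB97M-V/def2-TZVP//B3LYP-D3(BJ)/def2-SVP in the gas phase that comes to 14.7 kcal/mol. The Grimme treatment has a barrier in free energy (low modes after Grimme, 1 M) above the separated molecules at ωB97M-V/def2-TZVP//B3LYP-D3(BJ)/def2-SVP in the gas phase that comes to 15.1 kcal/mol.

Where does the count start? Up to here, every barrier began at the separated molecules. The other zero is the complex of the two partners, the minimum at the reactant end of the path. From there the calculation has a barrier in electronic energy above the complex of the two partners at ωB97M-V/def2-TZVP//B3LYP-D3(BJ)/def2-SVP in the gas phase that comes to 7.7 kcal/mol. Counted from the complex of the two partners the barrier in electronic energy at B3LYP-D3(BJ)/def2-SVP in the gas phase is 6.4 kcal/mol higher than counted from the separated molecules. The depth of the complex is no sharp number here: in a double-zeta basis close partners borrow each other's basis functions, and that lowers both the complex and the transition state by a few kcal/mol against the separated molecules. Back in free energy, the same zero carries a barrier in free energy (harmonic, 1 atm) above the complex of the two partners at ωB97M-V/def2-TZVP//B3LYP-D3(BJ)/def2-SVP in the gas phase that comes to 11.0 kcal/mol. With the Grimme treatment it carries a barrier in free energy (low modes after Grimme, 1 atm) above the complex of the two partners at ωB97M-V/def2-TZVP//B3LYP-D3(BJ)/def2-SVP in the gas phase that comes to 10.4 kcal/mol.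

Last, where the step leads. The step has a reaction energy of -30.0 kcal/mol in electronic energy between the minima at the two ends of the path at B3LYP-D3(BJ)/def2-SVP in the gas phase. It has a reaction energy of -30.0 kcal/mol in electronic energy between the minima at the two ends of the path at ωB97M-V/def2-TZVP//B3LYP-D3(BJ)/def2-SVP in the gas phase.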